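Which bonds have to change in `C/[N:9]=[C:7](\c1ccncc1)[N:1]=[N+:4]=[N-:5]>>C[n:9]1[c:7](-c2ccncc2)[n:1][n:4][n:5]1`, and how far along its path does the saddle point lie?

Take the bonds by comparing the left side with the right, atom by atom. N9-N5 forms: it is the one new bond, and it joins the nitrogen of the carbon-nitrogen double bond to the end nitrogen of the azide group. Every pair of atoms bonded on the left is still bonded on the right, and N9-N5 is the one link added. The step drawn here, read from left to right, is an azide-tetrazole ring closure.

Now walk along the reactant slowly. The chain starts at the methyl carbon and reaches N9. From N9 a double bond leads to C7, from C7 a single bond leads to N1, and then the chain runs on through N4 to N5. These last three nitrogens are the azide group, drawn with a double bond on each side of N4. N4 carries the formal positive charge and N5 the formal negative charge. C7 has three neighbours: N9, N1 and a pyridine ring, attached through the ring carbon para to the ring nitrogen. N9 bears the methyl group. N5 has N4 as its one neighbour on the left side.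

Next, the product. It holds a new ring of five members, four nitrogens and one carbon: a tetrazole. Going round it from the nitrogen with the methyl group, the order is N9, C7, N1, N4, N5, and then back to N9. N5 now has two neighbours, N4 and N9. The product is drawn with no formal charges.

Written with localised bonds, the new ring shows three further changes. N9-C7 and N1-N4 each drop to a single bond, and C7-N1 rises to a double bond. The methyl group stays on N9 and the pyridine ring stays on C7, each joined by the same single bond as on the left. In the product these two groups stand on neighbouring ring atoms.

A bond's progress is the share made of its change in Wiberg bond order from end to end of the path; the energies, electronic, in the gas phase, at B3LYP-D3(BJ)/def2-SVP, count from the minimum at the reactant end of the path. The barrier comes to 13.3 kcal/mol, the reaction energy to -17.8 kcal/mol. At the saddle point N9-N5 measures 2.19 Å (bond order 0.32). 23%: so far the forming bond has come at the saddle point; over 382 steps of the class, computed alike, the median is 36%, and the middle eight tenths run from 23% to 39%: this step lies at the lower edge of that span, within a point of its end. Up to a reaction energy of +0.9 kcal/mol, their median, these steps make up the half with the lower reaction energies, with saddle points at a median of 25%; the other half at 38%: in this class the bonds have come less far at the saddle points of the steps with the lower reaction energies; this step is of the half with the lower reaction energies. Three classes, computed alike and ordered by their median reaction energies, each with that median and, behind it, the median of how far the bonds have come at its saddle points: a 1,3-dipolar cycloaddition of an azimine to an alkyne, 158 steps: -51.5 kcal/mol, 30%; a transfer of two hydrogens from formic acid to a carbonyl group, drawn as one step, 66 steps: -17.7 kcal/mol, 42%; this step's class, 382 steps: +0.9 kcal/mol, 36%. In this step's class the bonds have come within 13 points of the class's median in eight of ten or more of the steps: so much to allow for on a next step of the class; less far the lower that next step's reaction energy. At the more reliable ωB97M-V/def2-TZVP the median reaction energy for this step's class would be about -5 kcal/mol in place of +0.9 kcal/mol, so over half of the steps counted for it are downhill, not uphill.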